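Question: in the step `CO[C:3]1=[CH:9][C@H:5](Oc2ccccc2)[C:6]1=O>>CO[C:3](/[CH:9]=[CH:5]/Oc1ccccc1)=[C:6]=O`, which bonds change, and how high is the barrier?

C6-C5 breaks, and it is the one bond lost outright. Every other pair of atoms that changes is already bonded in the reactant. C6-C3 rises to a double bond. C9-C5 rises to a double bond. C3-C9 drops to a single bond.

Start from the reactant `CO[C:3]1=[CH:9][C@H:5](Oc2ccccc2)[C:6]1=O`. Its ring has four atoms: C3, C9, C5 and C6. C3 carries the methoxy group and is double-bonded to C9, which carries one hydrogen. C5 carries the phenoxy group and one hydrogen, and it is a stereocentre. C6 is the carbonyl carbon, joined to both C5 and C3.

With C6-C5 lost, the ring is open and a chain remains, running C5, C9, C3, C6, with the carbonyl oxygen at its end. The product `CO[C:3](=[C:6]=O)/[CH:9]=[CH:5]/Oc1ccccc1` shows how the bonds of that chain are drawn. C6 carries two double bonds, one to its oxygen and one to C3, which makes it the middle atom of a ketene unit. C3 keeps the methoxy group and is joined to C9 by a single bond. C9 and C5 share the new double bond of the chain, drawn trans, with the phenoxy group on C5. C5 ends with three neighbours, so its stereocentre is gone.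

Both groups stay on their carbons, and no bond to hydrogen changes. One molecule goes in and one comes out, with the same atoms on both sides. What remains is the height of the barrier for this ring opening.

Each number in a solvent rests on single points at the gas-phase geometries, in electronic energy at B3LYP-D3(BJ)/def2-SVP, and is set against the gas phase; the barrier is counted from the minimum at the reactant end of the path; up to 0.5 kcal/mol counts as about the same. The calculation puts this ring opening at a barrier of 24.7 kcal/mol in the gas phase. For acetonitrile, the conductor-like model raises the barrier by 1.1 kcal/mol; SMD raises it by 1.4 kcal/mol. For toluene, the conductor-like model raises the barrier by 0.6 kcal/mol; SMD raises it by 0.9 kcal/mol. Between the two solvents in the conductor-like model the barrier differs by 0.5 kcal/mol, which counts as about the same. By charge is meant the IAO charge. The labelled atoms are C3, C9, C5 and C6, the atoms of the ring as drawn in the reactant, and the bonds that change at them are C6-C5, which breaks, and C6-C3, C9-C5 and C3-C9, which change in order. Signs aside, the labelled atoms bear 0.15 e less charge at the transition state than at the reactant end of the path. Take 100 steps computed alike whose labelled atoms bear over 0.10 e less charge, signs aside, at the transition state: acetonitrile in the conductor-like model lowers the barrier in 31 of them, leaves it about the same in 36 and raises it in 33; this step is among the 33 with the higher barrier; in SMD acetonitrile raises this step's barrier.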